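Look at the reactant with me, `C[C:5](C)([N:6]=[CH2:7])[CH2:2]O`, and put yourself in the seat of someone who has only the drawing. The forecaster thought at once of a fragmentation that hands a hydrogen from one end of the molecule to the other. You can read the bookkeeping off the structures yourself. C5 carries two methyl groups, the nitrogen N6 and the hydroxymethyl carbon C2. N6 is doubly bonded to C7, and C7 bears H7. In the products, `C[C:5](C)=[N+:6]=[CH-:7]` and `O[CH3:2]`, C2 is bonded to the former H7 and has parted from C5. So C5-C2 breaks, C7-H7 breaks and C2-H7 forms, and the reacting atoms C2, C5, N6, C7 and H7 make a ring of five atoms at the transition state.

How high did the forecaster expect the barrier to be? The forecaster reasoned that the nitrogen-containing product would be a costly dipole with only two methyl groups to support it. It reasoned that a strong carbon-carbon bond and a carbon-hydrogen bond at the imine carbon would have to be given up, and that the transition state would offer scant new bonding in return. The five-membered arrangement was expected to be awkward as well. The forecaster concluded that the barrier should be very high.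

What should the transition state look like, then? The forecaster argued that so demanding a step should have a transition state resembling the products. The forecaster pictured C5-C2 as largely broken there, and it thought that the hydroxyl group would give the departing carbon only limited support. The hydrogen was expected to be beyond the middle of its transfer, and C7-H7 should accordingly be clearly stretched.

Now to the calculation.

The RGD1 data set reports no path followed from this saddle point at a DFT level; it assigned the saddle point to this reaction with a trained classifier. The saddle point and the energies are the set's: electronic energies at B3LYP-D3/TZVP in the gas phase, each side as the set optimised it, each molecule on its own. Ours, at B3LYP-D3(BJ)/def2-SVP on the set's geometries, are the bond orders (Wiberg, IAO basis) and the IAO charges.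

Take the geometry before the energies. What does the carbon-carbon bond look like? The optimised saddle point has C5-C2 at 2.53 Å at the transition state. On this distance, the forecast of 2.40 Å for C5-C2 is 0.13 Å shorter than the calculated value and counts as a hit. Next the hydrogen, which sits between two carbons: C7-H7 at the transition state, 1.34 Å, is shorter than C2-H7, 1.45 Å. The blind forecast of 1.45 Å for C7-H7 at the transition state is 0.11 Å longer than the calculated value and counts as a hit.

Lengths are one measure, and bond orders are the other. The analysis assigns a bond order of 0.31 for C5-C2 and a bond order of 1.36 for C5-N6. For the hydrogen you find a bond order of 0.52 for C7-H7 and a bond order of 0.43 for C2-H7.

And the energies? In the calculation the reaction has a reaction energy that comes to 43.6 kcal/mol. For the way back there is a reverse barrier above the separate products that comes to 34.6 kcal/mol. In the forward direction the saddle point stands as a 78.2 kcal/mol barrier above the reactant. Concerning that height, the blind forecast of 95.0 kcal/mol for the barrier lies 16.8 kcal/mol over the calculated value.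

How far has each bond come? Expressed as shares, C5-C2 has made 68% of its change in bond order at the transition state. For the two bonds to hydrogen, C2-H7 has made 45% of its change in bond order, and C7-H7 has made 43% of its change in bond order. The hydrogen is thus a little short of the middle of its transfer, not beyond it as the forecaster expected. The three forming and breaking bonds have made 52% of their change in bond order on average. That brings you to where the saddle point lies between the two sides: the blind forecast that the transition state would be late does not hold: the saddle point is central.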